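The forecaster could see the structures, the bonds that change, the level of theory and the medium, and it could see no number of the calculation. The reaction as drawn is `CC(=O)OC[C:8](=[C:1]=[O:9])[C:2](C)=[O:4].[CH:5]#[CH:6]>>CC(=O)OC[c:8]1[c:1](=[O:9])[cH:6][cH:5][o:4][c:2]1C`. As drawn, from left to right, this step is a [4+2] cycloaddition of an alpha-oxoketene with an alkyne to a 4H-pyran-4-one. Partner A is `CC(=O)OC[C:8](=[C:1]=[O:9])[C:2](C)=[O:4]`, which bears C1, C2, O4, C8 and O9, and partner B is `[CH:5]#[CH:6]`, which bears C5 and C6. In partner A, C1 is the central carbon of the ketene unit and bears O9. C8 carries the ester-bearing methylene group and is joined to C2, and C2 carries a methyl group and the ketone oxygen O4. Two bonds form, O4-C5 and C1-C6. The product as drawn holds one six-membered ring with one oxygen atom in it.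

From these structures the forecaster reasoned that C1 would be a strongly electrophilic carbon. It reasoned that O4 would be a nucleophilic terminus and that acetylene would be a weak partner in either sense. The forecaster concluded that the two new bonds should differ in their progress. It expected C1-C6 to be fairly advanced at the transition state, and it expected O4-C5 to be still long. The forecaster pictured a very lopsided structure. It reasoned that O4-C5 would be hardly engaged and that the frame of partner A would have bent only slightly. The forecaster concluded that the transition state should be early. It argued that an alkyne with no activating substituent should be a poor two-carbon partner. The forecaster thought that bringing two molecules together would cost a great deal of entropy. It assumed that the acyl group would fail to make up for the inert alkyne. The forecaster guessed one value for each of the two lengths and one value for the barrier above the complex.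

The path runs in one stage. The optimised structure has C1-C6 at 2.01 Å at the transition state, and the forecast of 2.05 Å for C1-C6 is 0.04 Å longer than the calculated value and counts as a hit. For the carbon-oxygen contact the calculation has O4-C5 at 2.18 Å; the forecast of 2.60 Å for O4-C5 is 0.42 Å longer than the calculated value. Both new bonds then reach their final lengths, C1-C6 at 1.47 Å at the product end of the path and O4-C5 at 1.35 Å.

How far have the bonds come at the saddle point? The bond orders are of Wiberg's kind, in the IAO basis and the charges are IAO charges, at B3LYP-D3(BJ)/def2-SVP. The bond order of O4-C5 at the transition state, 0.21, is smaller than that of C1-C6, 0.37. Within partner A the structure has C2-C8 with a bond order of 1.23 at the transition state, O4-C2 with a bond order of 1.59 and C8-C1 with a bond order of 1.32. The ketene carbon and its oxygen share C1-O9 with a bond order of 1.99, and the two alkyne carbons share C5-C6 with a bond order of 2.51. C1-C6 stands at 34% of its change in bond order, and O4-C5 stands at 18% of its change in bond order. The two forming bonds have made 26% of their change in bond order on average, and the blind forecast that the transition state would be early holds: the transition state is early.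

The next question is what passes between the two partners. Charge moves across the gap between them: partner B has given up 0.14 e of charge at the transition state, and partner A has taken up 0.14 e of charge at the transition state. Atom by atom, the calculation pairs C5 with a charge of -0.20 e at the reactant end of the path with C5 with a charge of -0.05 e at the transition state. The ketene carbon has C1 with a charge of 0.52 e at the reactant end of the path, paired with C1 with a charge of 0.46 e at the transition state. The frontier orbitals stand beside these charges: the gap from the HOMO of partner B to the LUMO of partner A at B3LYP-D3(BJ)/def2-SVP, 6.5 eV, is smaller than the gap from the HOMO of partner A to the LUMO of partner B at B3LYP-D3(BJ)/def2-SVP, 8.0 eV.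

Energies come next. The level is ωB97M-V/def2-TZVP//B3LYP-D3(BJ)/def2-SVP in the gas phase and the energies are given in free energy (low modes after Grimme, 1 M), unless something else is named; a barrier is counted from the complex of the two partners. The cost of reshaping the two molecules comes in two unequal parts: the electronic distortion energy of partner B at B3LYP-D3(BJ)/def2-SVP in the gas phase, 7.5 kcal/mol, is smaller than that of partner A, 18.8 kcal/mol. The 18.8 kcal/mol of electronic energy to distort partner A, the 7.5 kcal/mol of electronic energy to distort partner B and the electronic interaction energy of -9.4 kcal/mol between them add up to the barrier of 16.9 kcal/mol in electronic energy above the separated molecules at B3LYP-D3(BJ)/def2-SVP in the gas phase. The profile as a whole holds a -44.8 kcal/mol reaction energy in free energy (low modes after Grimme, 1 M) between the minima at the two ends of the path at ωB97M-V/def2-TZVP//B3LYP-D3(BJ)/def2-SVP in the gas phase. On its way there the step faces a barrier of 29.1 kcal/mol in free energy (low modes after Grimme, 1 M) above the complex of the two partners at ωB97M-V/def2-TZVP//B3LYP-D3(BJ)/def2-SVP in the gas phase. The blind forecast of 30.0 kcal/mol for the barrier in free energy (low modes after Grimme, 1 M) above the complex of the two partners at ωB97M-V/def2-TZVP//B3LYP-D3(BJ)/def2-SVP in the gas phase lies 0.9 kcal/mol over the calculated value and counts as a hit.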